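In the reactant `CCC[C:3]1=[CH:1][CH:8]=[CH:9]C[CH2:7]1` a six-membered ring carries a propyl group on C3. C3 is doubly bonded to C1, and C1 is joined through a single bond to the second double bond, C8-C9. On the other side of C3 stands the saturated carbon C7, which bears H7. In the product `CCC[C:3]1=[CH:7]C[CH2:9][CH:8]=[CH:1]1` this hydrogen is found on C9. H7-C7 breaks and H7-C9 forms. C7-C3 rises to a double bond and C3-C1 drops to a single bond, while C1-C8 rises to a double bond and C8-C9 drops to a single bond. The propyl group stays on C3 throughout.

The forecaster pictured the hydrogen crossing the span of five carbons from C7 to C9 through a cyclic arrangement. It reasoned that the ring keeps the two ends close, so the transfer should be comparatively easy. The forecaster thought the propyl group a spectator that would leave the climb as in the ring without it. The forecaster judged that C3 would be a substituted alkene carbon on both sides, so the two isomers should lie close in energy, with the product expected a touch above.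

An energy needs a convention: what follows is electronic energy at ωB97M-V/def2-TZVP on geometries from B3LYP-D3(BJ)/def2-SVP in the gas phase wherever nothing else is named, with each barrier counted from the reactant at its lowest located minimum. For the hydrogen shift the optimised saddle point yields a barrier in electronic energy above the reactant at its lowest located minimum at ωB97M-V/def2-TZVP//B3LYP-D3(BJ)/def2-SVP in the gas phase that comes to 45.3 kcal/mol. The blind forecast of 28.0 kcal/mol for the barrier in electronic energy above the reactant at its lowest located minimum at ωB97M-V/def2-TZVP//B3LYP-D3(BJ)/def2-SVP in the gas phase was 17.3 kcal/mol too low. On the balance between the two isomers, the blind forecast of 0.5 kcal/mol for the reaction energy in electronic energy between the separate, relaxed molecules of the two sides at ωB97M-V/def2-TZVP//B3LYP-D3(BJ)/def2-SVP in the gas phase was exactly right, which counts as a hit.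

The same saddle point can be quoted in other kinds of energy. Once the vibrations are counted, going from electronic energy to electronic energy with zero-point energy at B3LYP-D3(BJ)/def2-SVP in the gas phase lowers the barrier, counted from the reactant at its lowest located minimum, by 3.4 kcal/mol. The enthalpy of activation is the difference in enthalpy between the saddle point and the reactant, that is, the electronic difference with zero-point and thermal terms added. For this step, going from electronic energy to enthalpy at B3LYP-D3(BJ)/def2-SVP in the gas phase lowers the barrier, counted from the reactant at its lowest located minimum, by 3.7 kcal/mol. The next kind brings a barrier in free energy (harmonic, 1 atm) above the reactant at its lowest located minimum at ωB97M-V/def2-TZVP//B3LYP-D3(BJ)/def2-SVP in the gas phase that comes to 42.0 kcal/mol. With the other treatment of the low modes the result is a barrier in free energy (low modes after Grimme, 1 atm) above the reactant at its lowest located minimum at ωB97M-V/def2-TZVP//B3LYP-D3(BJ)/def2-SVP in the gas phase that comes to 42.0 kcal/mol. The change of standard state leaves a barrier in free energy (harmonic, 1 M) above the reactant at its lowest located minimum at ωB97M-V/def2-TZVP//B3LYP-D3(BJ)/def2-SVP in the gas phase that comes to 42.0 kcal/mol.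

The level can be varied too: on the geometries optimised at B3LYP-D3(BJ)/def2-SVP, the saddle point's and those of the minima on both sides, the barrier in electronic energy above the reactant at its lowest located minimum in the gas phase comes to 43.9 kcal/mol at B3LYP-D3(BJ)/def2-SVP, 44.6 kcal/mol at B3LYP-D3(BJ)/def2-TZVP, 42.1 kcal/mol at PBE0-D3(BJ)/def2-SVP, 46.0 kcal/mol at ωB97X-D/def2-TZVP and 45.3 kcal/mol at ωB97M-V/def2-TZVP. Against the level of the geometry itself, in electronic energy in the gas phase, the change from B3LYP-D3(BJ)/def2-SVP to B3LYP-D3(BJ)/def2-TZVP//B3LYP-D3(BJ)/def2-SVP moves the barrier, counted from the reactant at its lowest located minimum, by 0.7 kcal/mol, which counts as about the same. With the second functional, in electronic energy in the gas phase, the change from B3LYP-D3(BJ)/def2-SVP to PBE0-D3(BJ)/def2-SVP//B3LYP-D3(BJ)/def2-SVP lowers the barrier, counted from the reactant at its lowest located minimum, by 1.8 kcal/mol. Finally, in electronic energy in the gas phase, the change from B3LYP-D3(BJ)/def2-SVP to ωB97X-D/def2-TZVP//B3LYP-D3(BJ)/def2-SVP raises the barrier, counted from the reactant at its lowest located minimum, by 2.0 kcal/mol.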